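In `[CH2:7]=[CH:8][CH:2]=[O:5].C1C[CH:3]=[CH:1]1>>C1C[C@H:3]2[O:5][CH:2]=[CH:8][CH2:7][C@@H:1]12` you have two bonds to make, C7-C1 and O5-C3, and four others change their bond order. The step drawn here, read from left to right, is a hetero-Diels-Alder reaction of a heterodiene with an alkene.

What are the two molecules? On the left stands the heterodiene `[CH2:7]=[CH:8][CH:2]=[O:5]`, a chain of four heavy atoms. C7 is a terminal methylene carbon, double-bonded to C8. C8 bears one hydrogen and is singly bonded to C2. C2 bears one hydrogen and is double-bonded to O5. So the chain runs C7, C8, C2, O5, with a carbon at one end and an oxygen at the other, and it carries no substituent. The alkene is `C1C[CH:3]=[CH:1]1`, a four-membered carbon ring. Its double bond joins C1 and C3, each of which bears one hydrogen, and the other two ring atoms are methylene carbons that take no part in any bond change.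

What happens to the bonds? The end carbon C7 meets C1, and C7-C1 forms. At the other end of the chain, O5 meets C3, and O5-C3 forms. C7-C8 drops to a single bond. C2-O5 drops to a single bond. C8-C2 rises to a double bond. In the alkene, C1-C3 drops to a single bond. At the saddle point the reacting atoms form a ring of six atoms, and the arrangement is endo.

And what is new in the product? `C1C[C@H:3]2[O:5][CH:2]=[CH:8][CH2:7][C@@H:1]12` has a new six-membered ring that holds O5 and a double bond between C8 and C2, and this ring shares C1-C3 with the four-membered ring. C1 now bears C7, C3 now bears O5, each keeps its one hydrogen, and both are stereocentres as drawn.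

The geometries come from B3LYP-D3(BJ)/def2-SVP; the barriers, electronic energies in the gas phase, count from the separated molecules. -7.3 kcal/mol: by so much this step's barrier moves from B3LYP/def2-SVP, 21.2 kcal/mol, to B3LYP-D3(BJ)/def2-SVP, 13.9 kcal/mol. In its class, 153 steps computed alike, the same change comes to -7.4 kcal/mol in the median and to between -8.5 kcal/mol and -6.5 kcal/mol in eight of ten: this step lies inside that span. The barrier at B3LYP/def2-SVP with the class's median added came within 1.1 kcal/mol of the barrier at B3LYP-D3(BJ)/def2-SVP in eight of ten or more of these steps: allow for as much on a next step of the class. On this step itself 21.2 kcal/mol with the median added gives 13.8 kcal/mol, 0.1 kcal/mol from the 13.9 kcal/mol at B3LYP-D3(BJ)/def2-SVP: within that allowance.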